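`C1COC(/[CH:3]=[S+:7]/[O-:9])O1.FC(F)(F)[C:1]#[C:4]C(F)(F)F`

The bonds that have to be made and unmade in this case are C3-C1, O9-C4, C3-S7, C1-C4 and O9-S7, with atom labels as in the reaction `C1COC(/[CH:3]=[S+:7]/[O-:9])O1.FC(F)(F)[C:1]#[C:4]C(F)(F)F>>FC(F)(F)[C:1]1=[C:4](C(F)(F)F)[O:9][S:7][C@@H:3]1C1OCCO1`. As drawn, from left to right, this step is a 1,3-dipolar cycloaddition of a sulfine (a thiocarbonyl oxide) to an alkyne. The sulfine `[O-:9]/[S+:7]=[CH:3]/C1OCCO1` carries three of the labelled atoms in a row: C3 is doubly bonded to S7, and S7 is singly bonded to O9. As drawn, S7 bears a positive formal charge and O9 a negative one. C3 bears one hydrogen and a dioxolane ring, joined through the ring carbon that stands between the two ring oxygens. That ring has five atoms, three carbons and two oxygens, and none of them carries a label. The alkyne `FC(F)(F)[C:1]#[C:4]C(F)(F)F` is symmetrical as drawn: C1 and C4 are joined by a triple bond, and each bears one trifluoromethyl group, with no hydrogen on either atom. Two bonds form, C3-C1 and O9-C4, and no bond breaks. C3-S7 drops to a single bond. C1-C4, triple in the alkyne, is drawn double on the product side. O9-S7 is drawn single on both sides of the arrow. The product `FC(F)(F)[C:4]1=[C:1](C(F)(F)F)[C@@H:3](C2OCCO2)[S:7][O:9]1` holds a new five-membered ring of C3, C1, C4, O9 and S7. In that ring C3 is a stereocentre, drawn with a defined configuration, and bears its hydrogen and the dioxolane ring. C1 now bears C3, C4 now bears O9, and each keeps its trifluoromethyl group on the ring double bond. S7 has two single bonds, to C3 and O9, and no formal charge. Counted from the separated molecules: electronic energies, gas phase, geometries from B3LYP-D3(BJ)/def2-SVP throughout. This step's barrier reads 3.3 kcal/mol at B3LYP-D3(BJ)/def2-SVP and 13.6 kcal/mol at ωB97M-V/def2-TZVP, a move by +10.3 kcal/mol. Of its class 511 steps are computed alike: for them that move has a median of +10.6 kcal/mol, and eight of ten lie between +9.5 kcal/mol and +11.7 kcal/mol: this step lies inside that span. For a next step of this class computed alike: add the class's median to the barrier at B3LYP-D3(BJ)/def2-SVP and allow for 1.1 kcal/mol: so near the sum came to the barrier at ωB97M-V/def2-TZVP in eight of ten or more of these steps. This step's own sum, 13.9 kcal/mol, misses its barrier at ωB97M-V/def2-TZVP by 0.3 kcal/mol: within the allowance.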